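Notes for later, starting with what hangs on the reacting atoms in `C1CC1[C:5]#[N+:1][O-:7].COC[C:4]#[CH:3]>>COC[c:4]1[o:7][n:1][c:5](C2CC2)[cH:3]1`: C5 of the nitrile oxide carries a cyclopropyl ring, C4 of the alkyne carries a methoxymethyl group through its methylene carbon, and C3 at the alkyne's end carries a hydrogen. The step drawn here, read from left to right, is a 1,3-dipolar cycloaddition of a nitrile oxide to an alkyne. In the nitrile oxide, C5 is triple-bonded to N1, N1 has the formal positive charge, and O7, the terminal atom, has the formal negative charge. The alkyne brings C3 and C4, joined by a triple bond. Two bonds form: C5-C3 joins the nitrile oxide carbon to the hydrogen-bearing alkyne carbon, and O7-C4 joins the oxygen to the alkyne carbon with the methoxymethyl group. With the product written in localised bonds, C5-N1 goes from triple to double, and C3-C4 goes from triple to double as well. The product is an uncharged isoxazole, a five-membered ring with its methoxymethyl group next to O7 and its cyclopropyl ring next to N1. The structures are the gas-phase ones throughout, and a solvent model is laid on them in single-point calculations; a barrier is counted from the separated molecules; every barrier here is an electronic energy at B3LYP-D3(BJ)/def2-SVP. From the gas phase to a conductor-like polarizable continuum model of toluene this step's barrier goes from 8.1 kcal/mol to 9.3 kcal/mol; that makes a shift of +1.2 kcal/mol. Among the steps counted for the class, 285 in all, the median shift of the barrier is +1.1 kcal/mol; eight of ten lie between +0.6 kcal/mol and +1.6 kcal/mol; this step is one of the counted; it lies within that span. Where a further step of this class comes in, the estimate of the barrier in the conductor-like model of toluene is the value in the gas phase plus 1.1 kcal/mol, plus or minus 0.5 kcal/mol, the farthest that the span runs from its median; the margin tells how well the one medium's barrier can stand in for the other's, nothing on the continuum model's accuracy. Worked through for this step, 8.1 kcal/mol plus 1.1 kcal/mol equals 9.2 kcal/mol, and the calculation in the conductor-like model of toluene has 9.3 kcal/mol, a distance of 0.1 kcal/mol, inside the margin; had nothing been added, 1.2 kcal/mol would lie between the two.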